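`C[Se@:1](=[O:8])[CH2:4][CH2:2]C(=O)C(F)(F)F`

One bond has to form and two have to break: H2-O8 forms, H2-C2 breaks and C4-Se1 breaks, and the whole change goes on the board as `C[Se@:1](=[O:8])[CH2:4][CH2:2]C(=O)C(F)(F)F>>C[Se:1][OH:8].O=C(C(F)(F)F)[CH:2]=[CH2:4]`. The step drawn here, read from left to right, is a selenoxide syn elimination.

Let us read the left-hand structure, `C[Se@:1](=[O:8])[CH2:4][CH2:2]C(=O)C(F)(F)F`, atom by atom. Se1 carries a methyl group and the doubly bonded O8, and it is joined to the methylene carbon C4. C4 is joined to C2, and C2 holds H2 and a carbonyl group that bears a trifluoromethyl group. On the right we have two molecules. The first is `C[Se:1][OH:8]`, in which Se1 keeps its methyl group and O8 carries the former H2. Se1-O8 drops to a single bond. The second is `[CH2:4]=[CH:2]C(=O)C(F)(F)F`, which keeps the same carbonyl group on C2. C2-C4 rises to a double bond. The trifluoromethyl group and the methyl group on Se1 keep all their drawn bonds. H2 has to pass from C2 to O8, and at the transition state the reacting atoms Se1, O8, H2, C2 and C4 form a ring of five atoms.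

We fix our terms for the walk along the path. Unless something else is named, an energy here is an electronic energy at B3LYP-D3(BJ)/def2-SVP in the gas phase, and a barrier is counted from the minimum at the reactant end of the path. The bond orders are of Wiberg's kind, in the IAO basis.

We put a finger on H2 and on Se1: at 2% of the stretch of the path in which the bonds change the electronic energy at B3LYP-D3(BJ)/def2-SVP in the gas phase is 1.9 kcal/mol above the minimum at the reactant end of the path, with H2-O8 at 1.86 Å (bond order 0.09), H2-C2 at 1.13 Å (0.81), C4-Se1 at 2.06 Å (0.81).

Where does the transition state lie? The transition state comes at 31% of the stretch of the path in which the bonds change. How high is it? The calculation gives a barrier of 9.2 kcal/mol in electronic energy above the minimum at the reactant end of the path at B3LYP-D3(BJ)/def2-SVP in the gas phase. Beside it comes a barrier of 14.8 kcal/mol in electronic energy above the minimum at the reactant end of the path at ωB97M-V/def2-TZVP//B3LYP-D3(BJ)/def2-SVP in the gas phase.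

We return to H2, C2, O8 and Se1: at 31% of the stretch of the path in which the bonds change the electronic energy at B3LYP-D3(BJ)/def2-SVP in the gas phase is 9.2 kcal/mol above the minimum at the reactant end of the path, with H2-O8 at 1.25 Å (bond order 0.44), H2-C2 at 1.38 Å (0.43), C4-Se1 at 2.21 Å (0.67). The point at 31% of that stretch is not the path's end: its energy stands 15.1 kcal/mol above the minimum at the product end of the path. For the whole step we have a reaction energy of -5.9 kcal/mol in electronic energy between the minima at the two ends of the path at B3LYP-D3(BJ)/def2-SVP in the gas phase.

Do the bonds change together or one after the other? Along the path C4-Se1 lags behind H2-C2. What about the new bond to H2 and the bond from selenium to carbon? Along the path H2-O8 changes before C4-Se1. And how do the two bonds at H2 go with each other? Along the path H2-C2 and H2-O8 change together. Where on the stretch does the bond between C4 and Se1 reach the middle of its change? C4-Se1 reaches half of its change at 50% of the stretch of the path in which the bonds change. How far have the forming and breaking bonds come at the transition state, counted in bond order? The three forming and breaking bonds have made 41% of their change in bond order at the transition state, on average: by that measure (under 40% early, over 60% late) it is central; where it lies on the way, in per cent of the stretch, is another measure.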